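I start at the reactant end. Two separate molecules stand here, each as drawn, and I read them in that state. The reaction as drawn is `C[N:4]=[N+:1]=[N-:5].COC(OC)/[CH:2]=[CH:6]/C>>COC(OC)[C@@H:2]1[N:4](C)[N:1]=[N:5][C@H:6]1C`. The step drawn here, read from left to right, is a 1,3-dipolar cycloaddition of an azide to an alkene.

I take the azide, `C[N:4]=[N+:1]=[N-:5]`, atom by atom. Three nitrogens stand in a row. N4 carries the methyl group. N1 is the middle atom and holds the formal positive charge. N5 is the terminal atom and holds the formal negative charge. Now the alkene, `COC(OC)/[CH:2]=[CH:6]/C`. C2 and C6 share the double bond. C2 carries the carbon with the two methoxy groups. C6 carries a methyl group.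

Now the other side of the arrow, `COC(OC)[C@@H:2]1[N:4](C)[N:1]=[N:5][C@H:6]1C`. I trace the ring: C2, N4, N1, N5, C6, and back to C2. That makes five ring atoms. So two bonds form: N4-C2 and N5-C6. C2-C6 drops to a single bond. N4-N1 drops to a single bond. In the ring, N1 and N5 are drawn with a double bond. N4 is bonded to three atoms: its methyl carbon, N1 and C2. The formal charges are gone.

I have the bonds. Now I fix the terms for the walk. Unless the sentence names something else, read every energy as electronic energy at B3LYP-D3(BJ)/def2-SVP in the gas phase and every barrier as measured from the complex of the two partners. Also, the bond orders are of Wiberg's kind, in the IAO basis.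

I walk the path from the reactant end. Where does the transition state lie? The transition state is reached at 45% of the stretch of the path in which the bonds change. At that saddle point I look at the pairs N4-C2 and N5-C6. At 45% of the stretch of the path in which the bonds change, the electronic energy at B3LYP-D3(BJ)/def2-SVP in the gas phase is 21.0 kcal/mol above the complex of the two partners, with N4-C2 at 2.17 Å (bond order 0.32), N5-C6 at 2.12 Å (0.37).

How high is the barrier? The calculation puts it as a barrier of 21.0 kcal/mol at B3LYP-D3(BJ)/def2-SVP in the gas phase, in electronic energy, above the complex of the two partners. Beside it stands a barrier of 24.8 kcal/mol at ωB97M-V/def2-TZVP//B3LYP-D3(BJ)/def2-SVP in the gas phase, in electronic energy, above the complex of the two partners.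

How far have the two forming bonds come at the transition state? The two forming bonds have made 35% of their change in bond order at the transition state, on average: by that measure (under 40% early, over 60% late) it is early; where it lies on the way, in per cent of the stretch, is another measure. I note the shape of the whole walk as well. The path has a single stage.

I go on along the path and keep my eyes on N4-C2 and N5-C6. At 96% of the stretch of the path in which the bonds change, the electronic energy at B3LYP-D3(BJ)/def2-SVP in the gas phase is 9.9 kcal/mol below the complex of the two partners, with N4-C2 at 1.63 Å (bond order 0.88), N5-C6 at 1.57 Å (0.92). At 96% of that stretch the path is not yet at its end: the energy there lies 10.8 kcal/mol above the minimum at the product end of the path. The full step comes to a reaction energy of -20.7 kcal/mol at B3LYP-D3(BJ)/def2-SVP in the gas phase, in electronic energy, between the minima at the two ends of the path.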